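Notes to self on this one. In `c1cc([C:3]2=[CH:5][C@@H:6]3O[C@H:4]2[CH:9]=[CH:7]3)co1` a furan ring sits on C3, right beside the bridgehead C4, and a single oxygen bridges C4 and C6. The step as drawn: `c1cc([C:3]2=[CH:5][C@@H:6]3O[C@H:4]2[CH:9]=[CH:7]3)co1>>[CH:7]#[CH:9].c1cc(-[c:3]2[cH:4]o[cH:6][cH:5]2)co1`. The step drawn here, read from left to right, is a retro-Diels-Alder loss of an alkyne from a 7-oxanorbornadiene to a furan.

The left side is one molecule, a bicycle with C4 and C6 as its bridgeheads, each carrying one hydrogen. Besides the oxygen, two carbon bridges join them. One runs through C3 and C5, drawn double-bonded, with the furan ring on C3 and one hydrogen on C5. The other runs through C9 and C7, also drawn double-bonded, with one hydrogen on each. The right side is two molecules. One is ethyne, made of C7 and C9 with their hydrogens. The other is a pair of furan rings joined by a single bond at C3, the new ring being C3, C4, the oxygen, C6 and C5. C4-C9 and C6-C7 break, and no pair of atoms is newly bonded. C3-C5 drops to a single bond, C4-C3 and C5-C6 each rise to a double bond, and C7-C9 rises to a triple bond.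

A reaction energy is the difference between the separate, relaxed molecules of the two sides; one set of geometries, optimised at B3LYP-D3(BJ)/def2-SVP, serves both levels; all energies are electronic energies in the gas phase. At B3LYP-D3(BJ)/def2-SVP this step's reaction energy is 15.8 kcal/mol; at B3LYP-D3(BJ)/def2-TZVP it is 11.5 kcal/mol: the reaction energy shifts by -4.3 kcal/mol. In this class, with 242 steps counted, shifts run from -6.1 kcal/mol to -3.8 kcal/mol in eight cases of ten, with a median of -4.5 kcal/mol; this step is among those counted and lies inside that span. Given a further step of the class, the class's rule gives its reaction energy at B3LYP-D3(BJ)/def2-TZVP as the one at B3LYP-D3(BJ)/def2-SVP less 4.5 kcal/mol, give or take 1.6 kcal/mol (how far the span above reaches from its median); the margin is on the shift between the two levels alone, not on how accurate either level is. On this step: 15.8 kcal/mol less 4.5 kcal/mol gives 11.3 kcal/mol; at B3LYP-D3(BJ)/def2-TZVP the calculation gives 11.5 kcal/mol, 0.2 kcal/mol away, inside the margin.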